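What barrier, what lengths of the two changing bonds and what kind of transition state belong to the step `C[C:9](=O)[O:7]/[CH:6]=[CH:8]\[CH:3]=[N:4]\C(F)F>>C[C:9](=O)[N:4](C(F)F)/[CH:3]=[CH:8]\[CH:6]=[O:7]`?

On seeing the structures, the forecaster thought that the imine nitrogen N4 would attack the acetyl carbon C9 as the bond from O7 to C9 gave way. The step drawn here, read from left to right, is a 1,5-shift of an acyl group from oxygen to nitrogen. The acetyl group stands on O7 at one end of the chain O7, C6, C8, C3, N4, and the difluoromethyl group stands on N4 at the other end. In the drawing, N4-C9 forms and O7-C9 breaks. Along the chain, C3-C8 rises to a double bond, C6-O7 rises to a double bond, N4-C3 drops to a single bond and C8-C6 drops to a single bond.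

The forecaster reasoned that the fluorines would drain electron density from N4 and make it a poor nucleophile. It thought that the acetyl group would have to rotate out of conjugation with O7. The forecaster expected the change from enol ester to amide with a conjugated aldehyde to run downhill. It reasoned that O7 would depart easily as part of an emerging carbonyl. The forecaster inferred its figure for the barrier from these opposing pulls.

For the geometry, the forecaster expected bond formation and bond cleavage at C9 to be roughly synchronous. It reasoned that N4-C9 would be the longer of the two bonds because nitrogen is larger. It thought that O7-C9 would be stretched only partway. The forecaster judged that the favourable direction and the poor nucleophile would put the transition state near the middle of the path.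

Now the calculation. It locates a saddle point with a single imaginary frequency of 345i cm-1. Of the stretching of the two forming and breaking bonds in the imaginary mode, N4-C9 makes up 59%, and of the stretching of the two forming and breaking bonds in the imaginary mode, O7-C9 makes up 41%.

Take O7-C9. The path opens with O7-C9 at 1.39 Å at the reactant end of the path. The optimised structure has O7-C9 at 1.64 Å at the transition state. The forecast of 1.75 Å for O7-C9 came out 0.11 Å too long, which counts as a hit.

Then N4-C9. The path closes with N4-C9 at 1.43 Å at the product end of the path. The computed geometry has N4-C9 at 1.84 Å at the transition state. The forecast of 1.95 Å for N4-C9 came out 0.11 Å too long, which counts as a hit.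

How high is the climb to this structure? Barriers are counted from the minimum at the reactant end of the path; unless something else is named they are given in electronic energy, in the gas phase, at ωB97M-V/def2-TZVP//B3LYP-D3(BJ)/def2-SVP. For the step as a whole the calculation has a reaction energy of -2.1 kcal/mol in electronic energy between the minima at the two ends of the path at ωB97M-V/def2-TZVP//B3LYP-D3(BJ)/def2-SVP in the gas phase. The climb itself comes out as a barrier in electronic energy above the minimum at the reactant end of the path at ωB97M-V/def2-TZVP//B3LYP-D3(BJ)/def2-SVP in the gas phase that comes to 13.7 kcal/mol. The blind forecast of 28.0 kcal/mol for the barrier in electronic energy above the minimum at the reactant end of the path at ωB97M-V/def2-TZVP//B3LYP-D3(BJ)/def2-SVP in the gas phase came out 14.3 kcal/mol too high.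

What remains is the look of the transition state. By bond order is meant the Wiberg bond order in the IAO basis, by charge the IAO charge, at B3LYP-D3(BJ)/def2-SVP. The two bonds at C9 show a bond order of 0.47 for N4-C9 at the transition state and a bond order of 0.58 for O7-C9. The carbon-carbon bonds of the chain show a bond order of 1.30 for C3-C8 and a bond order of 1.47 for C8-C6. The two chain bonds to the heteroatoms show a bond order of 1.35 for C6-O7 and a bond order of 1.54 for N4-C3.

The three atoms of the transfer carry charges as well. The calculation assigns a charge of -0.32 e on N4 at the reactant end of the path, a charge of -0.32 e on O7 and a charge of 0.54 e on C9. The same three atoms then have a charge of -0.25 e on N4 at the transition state, a charge of -0.35 e on O7 and a charge of 0.51 e on C9.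

How far have the two main bonds come? N4-C9 has covered 45% of the way to its product bond order, and O7-C9 has covered 39% of the way to its product bond order. The two forming and breaking bonds have made 42% of their change in bond order on average. The blind forecast that the transition state would be central holds: this is a central transition state.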